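`C[C:1]#[N+:2][CH2-:8].CS[CH:3]=[CH2:7]`

The bonds to make are C1-C3 and C8-C7 in `C[C:1]#[N+:2][CH2-:8].CS[CH:3]=[CH2:7]>>CS[C@@H:3]1[C:1](C)=[N:2][CH2:8][CH2:7]1`. As drawn, from left to right, this step is a 1,3-dipolar cycloaddition of a nitrile ylide to an alkene. The ylide `[CH2-:8][N+:2]#[C:1]C` is a chain of three reacting atoms: C1 carries a methyl group, N2 carries the positive charge, and C8 is a methylene end with the negative charge. The alkene `[CH2:7]=[CH:3]SC` is methyl vinyl sulfide, with the methylthio group on C3 and a bare methylene end at C7. C3-C7 drops to a single bond. The product `CS[C@H:3]1[CH2:7][CH2:8][N:2]=[C:1]1C` is a neutral five-membered ring of C1, N2, C8, C7 and C3. The link between C1 and N2 is triple in the ylide and double in this ring. C3 is a stereocentre here, bearing sulfur and one hydrogen. Every structure stays as optimised in the gas phase; a solvent model changes the energy alone; one level serves throughout, B3LYP-D3(BJ)/def2-SVP, and the energies are electronic; as its zero a barrier has the separated molecules. The barrier of this step is 4.5 kcal/mol in the gas phase, 5.5 kcal/mol in a conductor-like polarizable continuum model of toluene, a shift of +1.0 kcal/mol with the change of medium. In the class as counted, 166 steps, the median shift of the barrier is +1.0 kcal/mol; eight of ten lie between +0.5 kcal/mol and +1.5 kcal/mol; this step is one of the counted; it lies within that span. For a further step that belongs to this class, to get the barrier in the conductor-like model of toluene, add 1.0 kcal/mol to the one in the gas phase; the margin that goes with the estimate is 0.5 kcal/mol (so far does the span reach from its median); what the margin covers is the shift's spread among the counted steps, not a model's error. For the step at hand, 4.5 kcal/mol plus 1.0 kcal/mol gives 5.5 kcal/mol, the very value computed in the conductor-like model of toluene, to the tenth; without the 1.0 kcal/mol of the rule the gap is 1.0 kcal/mol.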